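On the left of `COc1ccc[c:3]([N:2]=[N+:8]=[N-:9])[n:4]1>>COc1ccc[c:3]2[n:2][n:8][n:9][n:4]12`, an azide chain of N2, N8 and N9 stands on C3, and C3 is bonded to the ring nitrogen N4; a methoxy group stands on the other carbon bonded to N4. The one bond that forms is N4-N9. The product carries a five-membered ring fused to the six-membered ring. As drawn, from left to right, this step is an azide-tetrazole ring closure.

The forecaster reasoned that the lone pair on N4 would attack N9 through a single transition state. The forecaster expected the cost to lie in bending the azide and rehybridising N8. For the energy of the step, the forecaster reasoned that the new sigma bond and the conjugated bicyclic system would be set against lost delocalization in the azide and in the six-membered ring. The forecaster thought the methoxy oxygen would help by raising the electron density on N4, but that lone-pair repulsion with N9 would partly offset this gain. The forecaster concluded that the closure would run downhill.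

The energies need a stated convention. The setting, unless another is named: electronic energy, ωB97M-V/def2-TZVP//B3LYP-D3(BJ)/def2-SVP, the gas phase, with a barrier measured from the reactant at its lowest located minimum. For the saddle point of this closure, the calculation finds a barrier of 22.7 kcal/mol at ωB97M-V/def2-TZVP//B3LYP-D3(BJ)/def2-SVP in the gas phase, in electronic energy, above the reactant at its lowest located minimum. The blind forecast of 22.0 kcal/mol for the barrier in electronic energy above the reactant at its lowest located minimum at ωB97M-V/def2-TZVP//B3LYP-D3(BJ)/def2-SVP in the gas phase lies 0.7 kcal/mol under the calculated value and counts as a hit.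

That figure is one of several for the same saddle point. With zero-point energy the calculation arrives at a barrier of 22.2 kcal/mol at ωB97M-V/def2-TZVP//B3LYP-D3(BJ)/def2-SVP in the gas phase, in electronic energy with zero-point energy, above the reactant at its lowest located minimum. Enthalpy brings a barrier of 21.6 kcal/mol at ωB97M-V/def2-TZVP//B3LYP-D3(BJ)/def2-SVP in the gas phase, in enthalpy, above the reactant at its lowest located minimum. Free energy comes out as a barrier of 23.1 kcal/mol at ωB97M-V/def2-TZVP//B3LYP-D3(BJ)/def2-SVP in the gas phase, in free energy (harmonic, 1 atm), above the reactant at its lowest located minimum. The treatment of low modes after Grimme gives each vibration an entropy between that of a harmonic oscillator and that of a free rotor, closer to the rotor the softer the vibration, and it leaves zero-point energy and enthalpy harmonic. That treatment yields a barrier of 23.0 kcal/mol at ωB97M-V/def2-TZVP//B3LYP-D3(BJ)/def2-SVP in the gas phase, in free energy (low modes after Grimme, 1 atm), above the reactant at its lowest located minimum. A change of standard state brings a barrier of 23.1 kcal/mol at ωB97M-V/def2-TZVP//B3LYP-D3(BJ)/def2-SVP in the gas phase, in free energy (harmonic, 1 M), above the reactant at its lowest located minimum. The Grimme counterpart is a barrier of 23.0 kcal/mol at ωB97M-V/def2-TZVP//B3LYP-D3(BJ)/def2-SVP in the gas phase, in free energy (low modes after Grimme, 1 M), above the reactant at its lowest located minimum.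

The starting point of the count is a choice of its own. Taken from the end of the path itself, the count gives a barrier of 22.7 kcal/mol at ωB97M-V/def2-TZVP//B3LYP-D3(BJ)/def2-SVP in the gas phase, in electronic energy, above the minimum at the reactant end of the path.

The path leads to the fused product `COc1cccc2nnnn12`. The step has a reaction energy of 3.7 kcal/mol at ωB97M-V/def2-TZVP//B3LYP-D3(BJ)/def2-SVP in the gas phase, in electronic energy, between the reactant and the product, each at its lowest located minimum. The blind forecast of -3.0 kcal/mol for the reaction energy in electronic energy between the reactant and the product, each at its lowest located minimum at ωB97M-V/def2-TZVP//B3LYP-D3(BJ)/def2-SVP in the gas phase lies 6.7 kcal/mol under the calculated value. The path shows a reaction energy of 5.3 kcal/mol at ωB97M-V/def2-TZVP//B3LYP-D3(BJ)/def2-SVP in the gas phase, in electronic energy, between the minima at the two ends of the path. The same two minima show a reaction energy of 10.5 kcal/mol at B3LYP-D3(BJ)/def2-SVP in the gas phase, in electronic energy, between the minima at the two ends of the path.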